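`Fc1c(c(F)c(c(c1F)F)F)[C@@H]1OC([C:8](=[CH2:5])[C@@H]1C)=O.C[CH:2]C`

The bonds at stake are C5-C2 and C5-C8: `Fc1c(c(F)c(c(c1F)F)F)[C@@H]1OC([C:8](=[CH2:5])[C@@H]1C)=O.C[CH:2]C>>[C@H]1(C)[C:8](C(O[C@H]1c1c(c(F)c(c(F)c1F)F)F)=O)[CH2:5][CH:2](C)C`. C5-C2 forms, joining the methylene carbon C5 of the substrate to the radical carbon C2 of the isopropyl radical. C5-C8 drops to a single bond. No bond breaks.

As drawn, the step is an attack of a carbon radical on the methylene carbon of an alkene that bears a carbonyl group.

What sits on the reacting atoms? C5 carries two hydrogens and is otherwise bonded only to C8. C8 is a ring atom, bonded to the carbonyl carbon on one side and to the ring carbon bearing a methyl group on the other. C2 bears two methyl groups and one hydrogen. The ring of the substrate has five atoms, and the ring carbon beside the ring oxygen carries a pentafluorophenyl group. In the product the radical centre is C8, beside the carbonyl group.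

How far apart are C5 and C2 in the transition state, and how does C5-C8 there compare with the same bond on either side of the step? The reactants show a C5-C8 distance of 1.32 Å in the path's first minimum. The transition state shows C5-C8 of length 1.35 Å at the transition state and a C5-C2 distance of 2.35 Å at the saddle. The product shows C5-C8 measuring 1.48 Å at the product end of the path and a C5-C2 distance of 1.55 Å in the path's last minimum.

How high is the barrier? Counting starts at the complex of the two partners, with gas-phase electronic energy. Structures and energies rest on the neural network potential OrbMol v2. The computation yields a barrier that comes to 2.6 kcal/mol. The start is one located arrangement of the partners, in one conformer, which need not be the lowest.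

And where does the step finish? The two sides differ by a reaction energy of -30.4 kcal/mol from start to end of the path. The potential imitates ωB97M-V in def2-TZVPD.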